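`C/[CH:7]=[CH:2]/[C:5](C)(N)[OH:9]`

Notes to self on the ring of reacting atoms: at the saddle point H9, O9, C5, C2, C7 and H7 form a ring of six atoms, and every bond that changes lies on it. The step as labelled is `C/[CH:7]=[CH:2]/[C:5](C)(N)[OH:9]>>C[C:5](N)=[O:9].C[C:7]#[CH:2].[H][H]`.

Reading the reactant `C/[CH:7]=[CH:2]/[C:5](C)(N)[OH:9]` along that chain. C5 is the carbon that carries the methyl group, the amino group and the hydroxyl oxygen O9, and O9 holds H9. C5 is also joined to the alkene carbon C2, which is double-bonded to C7, and C7 holds H7 and a methyl group. For the products, O9-H9 breaks, C7-H7 breaks and C5-C2 breaks. H9-H7 forms, giving `[H][H]`. C5-O9 rises to a double bond, which leaves the amide `CC(N)=O`. The alkene bond between C2 and C7 ends up as the triple bond of `C#CC`. So one molecule falls apart into three, with three bonds broken and one new bond made, all in the same step.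

Bookkeeping for later: the saddle point and the minima on both sides were optimised at B3LYP-D3(BJ)/def2-SVP only. Every other level is a single point on those same structures.

Questions to carry through. How high is the barrier at the level of the geometries? What does each of the other levels give for it? Which way does each level shift it, and by how much?

Convention for everything below: the level is B3LYP-D3(BJ)/def2-SVP in the gas phase and the energies are given in electronic energy, unless something else is named; a barrier is counted from the minimum at the reactant end of the path.

For the barriers, with the saddle point and the minima on both sides kept as optimised at B3LYP-D3(BJ)/def2-SVP, the barrier in electronic energy above the minimum at the reactant end of the path in the gas phase comes to 85.9 kcal/mol at B3LYP-D3(BJ)/def2-SVP, 87.0 kcal/mol at B3LYP/def2-SVP, 93.6 kcal/mol at M06-2X/def2-TZVP and 94.3 kcal/mol at ωB97M-V/def2-TZVP.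

Reaction energies get their own paragraph. The optimisation level has a 37.5 kcal/mol reaction energy in electronic energy between the minima at the two ends of the path at B3LYP-D3(BJ)/def2-SVP in the gas phase. The same functional name minus its added term yields a 35.0 kcal/mol reaction energy in electronic energy between the minima at the two ends of the path at B3LYP/def2-SVP//B3LYP-D3(BJ)/def2-SVP in the gas phase. Next in the list is a 38.7 kcal/mol reaction energy in electronic energy between the minima at the two ends of the path at M06-2X/def2-TZVP//B3LYP-D3(BJ)/def2-SVP in the gas phase. The remaining entry is a 39.5 kcal/mol reaction energy in electronic energy between the minima at the two ends of the path at ωB97M-V/def2-TZVP//B3LYP-D3(BJ)/def2-SVP in the gas phase.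

Now the shifts against the level of the geometries, levels in the same order. To start, in electronic energy in the gas phase, the change from B3LYP-D3(BJ)/def2-SVP to B3LYP/def2-SVP//B3LYP-D3(BJ)/def2-SVP raises the barrier, counted from the minimum at the reactant end of the path, by 1.1 kcal/mol. Then, in electronic energy in the gas phase, the change from B3LYP-D3(BJ)/def2-SVP to M06-2X/def2-TZVP//B3LYP-D3(BJ)/def2-SVP raises the barrier, counted from the minimum at the reactant end of the path, by 7.7 kcal/mol. And to finish, in electronic energy in the gas phase, the change from B3LYP-D3(BJ)/def2-SVP to ωB97M-V/def2-TZVP//B3LYP-D3(BJ)/def2-SVP raises the barrier, counted from the minimum at the reactant end of the path, by 8.4 kcal/mol.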